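`F[C:10]([c:9]1oc2cc(O)ccc2[c:11](=[O:6])[c:5]1-[c:4]1[c:12]([Cl:7])ccc[cH:3]1)([F:8])[F:1]`

A: The part that moves is the C4-C5 bond, which joins a chlorophenyl ring to a pyranone ring. `F[C:10]([c:9]1oc2cc(O)ccc2[c:11](=[O:6])[c:5]1-[c:4]1[c:12]([Cl:7])ccc[cH:3]1)([F:8])[F:1]`

B: The motion is a rotation about the bond that joins two aromatic rings, through the flat form.

A: Where do the geometries and energies in this account come from?

B: A neural network potential named OrbMol v2 produced the energies and geometries.

A: Which atoms flank the moving bond?

B: Around C4-C5, C3 bears a hydrogen, C12 bears a chlorine, C11 bears a carbonyl oxygen and C9 bears a trifluoromethyl group.

A: And which atoms meet as the rings pass through the flat form?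

B: In the flat form C12 lines up with C11, and C3 with C9. A second flat form, C12 beside C9, was left out.

A: How did the blind forecast reason from the drawing?

B: The forecaster reasoned that the trifluoromethyl on C9, the carbonyl at C11 and the chlorine on C12 all crowded the bond, that only H3 on C3 was small, and that weak conjugation could not compete, leaving the rings almost perpendicular at the start. It expected the twist to stop a little short of a right angle, with the chlorine leaning away from the trifluoromethyl and towards the less bulky carbonyl side. It judged this flat passage the easier of the two, though neither contact looked gentle: chlorine met the carbonyl oxygen, adding lone-pair and dipole repulsion to the clash, while H3 was pressed against fluorines. It allowed some relief, as the oxygen pointed somewhat away from C5 and the trifluoromethyl could turn to present a gap. It pictured the transition state easing the strain by widening angles at C5 and C4, bending substituents out of plane and twisting the rings somewhat. Likening the molecule to a biaryl crowded on all but one flank, it then committed to a figure for the barrier.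

A: Where does the zero sit, and how tall is the barrier?

B: Counting starts at the first minimum, in gas-phase electronic energy. The computation finds a climb of 28.0 kcal/mol to the saddle point. The barrier rests on one starting conformer. The end minus the start comes to 0.0 kcal/mol, and the two count as level.

A: How did the forecast do on that climb?

B: On the barrier the forecaster named 22.0 kcal/mol, which is 6.0 kcal/mol too low. The potential imitates ωB97M-V with def2-TZVPD.

A: How do the rings sit along the path?

B: The angle between the two ring planes reads 5° at the transition state, against about 75° in the form it leaves and about 75° in the form it reaches. On the twist at the start the forecaster offered 83°, which is about 8° too wide. The dihedral angle C12-C4-C5-C9 measures 176° at the saddle point.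

A: Which contacts mark the passage?

B: On the edge where C12 faces C11, the closest contact at the saddle point is Cl7···O6 at 2.76 Å. Where C3 passes C9, the nearest approach is H3···F1 at 2.16 Å.

A: What happens to the angle at C5?

B: The angle C4-C5-C9 passes from 124° through 125° in the transition state to 124°.

A: Does the trifluoromethyl group stay still?

B: The group joined through C9-C10 turns as well. The torsion angle C5-C9-C10-F8 is -142° in the transition state.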